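`COC(=O)[C@:7]12[C@H](SC)C[C@H:5]([CH:9]=[N:8]1)[N:2]=[N:4]2>>COC(=O)[C:7]1=[N:8][CH:9]=[CH:5]C[C@H]1SC.[N:2]#[N:4]`

`CS[C@H]1C[C@H:5]2[CH:9]=[N:8][C@:7]1(C)[N:4]=[N:2]2>>CS[C@H]1C[CH:5]=[CH:9][N:8]=[C:7]1C.[N:2]#[N:4]`

Taken from left to right as drawn, each of the two reactions is a retro-Diels-Alder loss of dinitrogen from the bridged adduct of an azine and an alkene or allene.

Same in both reactions: one bridged bicyclic molecule on the left-hand side, two molecules on the right-hand side, and the same atom labels. In the methoxycarbonyl member and the methyl member alike, the left-hand molecule has two bridgehead carbons, C5 and C7, joined by three bridges of two atoms each: N4-N2, N8-C9, and two saturated carbons, one of them with a methylthio group. The right-hand side holds dinitrogen and a six-membered ring with one nitrogen atom. Two bonds break: C7-N4 is lost, and N2-C5 is lost. N4-N2 rises to a triple bond, in the dinitrogen. C7-N8 rises to a double bond, C5-C9 rises to a double bond, and C9-N8 drops to a single bond. The one group that changes stands on C7: a methoxycarbonyl group in the methoxycarbonyl member, a methyl group in the methyl member. On both sides it is directly on an atom whose bonds change. On the left-hand side C7 is a bridgehead bonded to N4 and N8; on the right-hand side C7 is a ring carbon doubly bonded to N8.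

Lower means more negative or less positive, and a lower member is named only where the two differ by more than 1.0 kcal/mol; the four reaction energies are electronic energies, computed at B3LYP-D3(BJ)/def2-SVP; the four numbers rest on the structures optimised in the gas phase; one definition serves both members: right-hand side less left-hand side, taken between the separate, relaxed molecules of the two sides.

The reaction energies in the gas phase are -36.1 kcal/mol (the methoxycarbonyl member) and -33.7 kcal/mol (the methyl member); the two differ by 2.4 kcal/mol, with the methoxycarbonyl member the lower.

In a conductor-like polarizable continuum model of acetonitrile the reaction energy of the methoxycarbonyl member is -32.9 kcal/mol and that of the methyl member -31.2 kcal/mol: a difference of 1.7 kcal/mol, and the methoxycarbonyl member lies lower.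

The difference, the methyl member's reaction energy less the methoxycarbonyl member's, is itself a reaction energy: that of a formal exchange, the methyl member's reaction run forwards and the methoxycarbonyl member's run backwards.

The shifts from the gas phase to the conductor-like model of acetonitrile are +3.2 kcal/mol (the methoxycarbonyl member) and +2.5 kcal/mol (the methyl member); the difference between the two changes by 0.7 kcal/mol, from +2.4 kcal/mol to +1.7 kcal/mol.

Within the class (416 counted pairs from 385 reactions), the median shift of a reaction energy is 2.4 kcal/mol in size, the median change of a difference 0.3 kcal/mol; eight in ten differences change by 0.7 kcal/mol or less; of 191 pairs with a lower member in the gas phase, that member is still the lower in the conductor-like model of acetonitrile in 157, the other one in none, and the call is too close in 34; this pair is one of the pairs counted for the class.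

For a pair of the class that was not counted, the difference in the gas phase serves as the estimate in the conductor-like model of acetonitrile, to within 0.7 kcal/mol eight times out of ten; the lower member stays the lower in 157 of 191 pairs that can be ranked; single reaction energies are shifted at least twice as much, 2.4 kcal/mol against 0.3 kcal/mol in the median; agreement between the two settings is counted; the accuracy of the continuum model is a separate matter.

This pair's own difference changes by 0.7 kcal/mol between the two settings, within the rule's 0.7 kcal/mol; the methoxycarbonyl member stays the lower member, in the gas phase and in the conductor-like model of acetonitrile.

How often such an estimate holds was counted on some computed cases of the class; for further cases it may hold less often.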